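`C[C@H:7]1[CH:8]=[C:1](Cl)[CH2:5][O:2][C:4]1=O`

A methyl group sits on C7, next to the carbonyl carbon C4, and a chlorine atom sits on C1, next to the methylene carbon C5, in the step `C[C@H:7]1[CH:8]=[C:1](Cl)[CH2:5][O:2][C:4]1=O>>C/[CH:7]=[CH:8]\[C:1](Cl)=[CH2:5].O=[C:4]=[O:2]`. The step drawn here, read from left to right, is a retro-hetero-Diels-Alder loss of carbon dioxide from a 3,6-dihydro-2-pyranone to a diene. The reactant `C[C@H:7]1[CH:8]=[C:1](Cl)[CH2:5][O:2][C:4]1=O` is one molecule with a six-membered ring made up of C7, C8, C1, C5, O2 and C4; C8-C1 is its carbon-carbon double bond. The product side holds two molecules: the open-chain diene `[CH2:5]=[C:1](Cl)/[CH:8]=[CH:7]\C` and carbon dioxide `O=[C:4]=[O:2]`, which carries C4 and O2 away from the ring atoms. Two bonds break, C7-C4 and C5-O2. C7-C8 and C1-C5 each rise to a double bond, C8-C1 drops to a single bond, and O2-C4 rises to a double bond. The chlorine atom stands on an inner carbon of the diene, beside the methylene end C5. C7 is a stereocentre in the reactant only; in the diene, the methyl group on C7 and the carbon C1 are drawn cis across C7-C8. Both reaction energies are differences between the separate, relaxed molecules of the two sides, product side less reactant side; throughout this class one molecule becomes two; the geometries, the harmonic frequencies and the energies all come from one level, B3LYP-D3(BJ)/def2-SVP in the gas phase; free energies are for ideal gases at 298.15 K, each species at 1 atm. For this step the calculation gives a reaction energy of 2.3 kcal/mol in electronic energy and of -11.9 kcal/mol in free energy: its correction is -14.2 kcal/mol. -11.6 kcal/mol is the entropy term by itself: splitting one molecule into two trades vibration for translation and rotation; the remaining -2.6 kcal/mol of the correction comes from zero-point energy and thermal enthalpy. Leaving the class aside and counting all 8,144 computed steps in which one molecule becomes two, none larger than 24 non-hydrogen atoms, -15.1 kcal/mol is the median correction, and from -17.1 kcal/mol to -13.3 kcal/mol lie four in five; for a similar step of a class not counted here: take 15.1 kcal/mol off its electronic reaction energy; margin 2.0 kcal/mol. The margin is too narrow for some kinds of splitting, though, which take off about 18 kcal/mol. The 492 steps counted for this class have their median correction at -14.5 kcal/mol, and four in five of the corrections lie between -15.2 kcal/mol and -13.7 kcal/mol; this step lies inside that range. To estimate the reaction energy in free energy of a further step of this class, take 14.5 kcal/mol off its electronic reaction energy and allow 0.8 kcal/mol (how far that range reaches from its median); both margins are on the correction between the two kinds of energy, neither on the level's own error. For this step the coarser estimate is -12.8 kcal/mol, the computed value -11.9 kcal/mol: 0.9 kcal/mol away, inside the coarser rule's margin of 2.0 kcal/mol. The class's rule on this step: 2.3 kcal/mol less 14.5 kcal/mol gives -12.2 kcal/mol, 0.3 kcal/mol from the computed -11.9 kcal/mol, inside the class's margin of 0.8 kcal/mol; here the class's rule comes nearer.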